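A: Start with the ring of `C[C@H:1]1[CH:3]=[C:6](CC#N)[CH2:8][S:4]1(=O)=O`, which is five-membered with a sulfur atom in it. C1 carries a methyl group, S4 carries two oxygens, and C8 is a bare methylene.

B: And what happens to that ring?

A: C1-S4 and C8-S4 break, sulfur dioxide leaves, and the diene `[CH2:8]=[C:6](/[CH:3]=[CH:1]/C)CC#N` remains. C1-C3 rises to a double bond, C6-C8 rises to a double bond, and C3-C6 drops to a single bond.

B: Where does the change between the two members sit?

A: On C6, a reacting atom bonded to C8. The group there is cyanomethyl in that structure and acetoxymethyl in `CC(=O)OC[C:6]1=[CH:3][C@H:1](C)[S:4](=O)(=O)[CH2:8]1`. In both, a methylene spacer stands between C6 and the cyano or ester group.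

B: What would one expect from the structures?

A: The forecaster reasoned that the spacer would pass on only a weak inductive effect. It expected the cyano group to stabilise negative character on the carbon ends of the breaking bonds slightly. It argued that the ester carbonyl could settle the reactant minimum a touch. The forecaster concluded that the two barriers would fall close together, with the cyanomethyl member slightly lower.

B: The energies, then.

A: Barriers are counted from the reactant at its lowest located minimum; unless something else is named they are given in electronic energy, in the gas phase, at ωB97M-V/def2-TZVP//B3LYP-D3(BJ)/def2-SVP. The blind forecast that the two barriers would come out about the same does not hold: the barrier in electronic energy above the reactant at its lowest located minimum at ωB97M-V/def2-TZVP//B3LYP-D3(BJ)/def2-SVP in the gas phase for the cyanomethyl member, 32.7 kcal/mol, is higher than that for the acetoxymethyl member, 30.7 kcal/mol.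

B: And the size of the gap?

A: The blind forecast of 0.6 kcal/mol for the gap between the two barriers in electronic energy above the reactant at its lowest located minimum at ωB97M-V/def2-TZVP//B3LYP-D3(BJ)/def2-SVP in the gas phase came out 1.4 kcal/mol too small. Side by side, the barrier in electronic energy above the reactant at its lowest located minimum at ωB97M-V/def2-TZVP//B3LYP-D3(BJ)/def2-SVP in the gas phase of the cyanomethyl member lies 2.0 kcal/mol above that of the acetoxymethyl member.

B: Now the transition states, beginning at the methylene next to C6.

A: Charges are IAO charges and bond orders are Wiberg bond orders in the IAO basis, at B3LYP-D3(BJ)/def2-SVP. Take C8-S4 there: C8-S4 at the transition state of the cyanomethyl member, 2.14 Å, is shorter than that bond at the transition state of the acetoxymethyl member, 2.22 Å.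

B: And C1-S4, at the carbon that bears the methyl group?

A: C1-S4 at the transition state of the cyanomethyl member, 2.46 Å, is longer than that bond at the transition state of the acetoxymethyl member, 2.40 Å.

B: How do the two bonds compare inside each member?

A: For the cyanomethyl member, C1-S4 is further along than C8-S4 at the transition state of the cyanomethyl member. Turning to the acetoxymethyl member, C1-S4 at the transition state of the acetoxymethyl member, 2.40 Å, is longer than C8-S4, 2.22 Å. On position along the path, the transition state is central in both members.

B: What charges sit on the atoms of the breaking bonds?

A: At sulfur, the charge on S4 at the transition state of the acetoxymethyl member, 1.52 e, and that at the transition state of the cyanomethyl member, 1.51 e, are about the same. At the methylene end, the charge on C8 at the transition state of the acetoxymethyl member, -0.34 e, is more positive than that at the transition state of the cyanomethyl member, -0.37 e.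

B: Where does the step end?

A: The reaction energy in electronic energy between the separate, relaxed molecules of the two sides at ωB97M-V/def2-TZVP//B3LYP-D3(BJ)/def2-SVP in the gas phase for the cyanomethyl member, 16.1 kcal/mol, is lower than that for the acetoxymethyl member, 17.7 kcal/mol.

B: Does the C1-S4 distance at the transition state go with the barrier in this pair?

A: In this pair the lower barrier in electronic energy above the reactant at its lowest located minimum at ωB97M-V/def2-TZVP//B3LYP-D3(BJ)/def2-SVP in the gas phase goes with the shorter C1-S4 distance at the transition state.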